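`C[B:7](C)[O:9][CH:6]=[CH2:4].Fc1cc(F)cc([CH:1]=[O:5])c1`

The ring of six atoms C1, O5, B7, O9, C6 and C4 is where the bonds change in `C[B:7](C)[O:9][CH:6]=[CH2:4].Fc1cc(F)cc([CH:1]=[O:5])c1>>C[B:7](C)[O:5][C@H:1](c1cc(F)cc(F)c1)[CH2:4][CH:6]=[O:9]`, the step as drawn for the 3,5-difluorophenyl member. Reading around this ring, C4-C1 forms between the methylene end of `[CH2:4]=[CH:6][O:9][B:7](C)C` and the carbonyl carbon of the aldehyde. B7-O5 forms at the carbonyl oxygen, and O9-B7 breaks at the oxygen that holds boron in the reactant. The drawing shows three further changes on the same ring: O5-C1 drops to a single bond, C4-C6 drops to a single bond, and C6-O9 rises to a double bond. In the product, B7 is bonded to O5 and C6 is the carbon of a new aldehyde group.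

All four members share this boron reactant and these bond changes, and in each of them the other reactant is an aldehyde. What differs is the group on C1, which stands outside the ring of six atoms and is bonded directly to one of its atoms. Three of the aldehydes carry a benzene ring on C1: `[O:5]=[CH:1]c1cc(F)cc(F)c1` with its 3,5-difluorophenyl group, `N#Cc1cccc([CH:1]=[O:5])c1` with its 3-cyanophenyl group and `[O:5]=[CH:1]c1cccc(F)c1` with its 3-fluorophenyl group. In these three, the fluorine atoms or the cyano group sit meta to the ring carbon attached to C1. The fourth aldehyde, `COC([CH:1]=[O:5])OC`, carries the dimethoxymethyl group: C1 is bonded to a saturated carbon that bears two methoxy groups and one hydrogen. As drawn, the series therefore falls into two groups, three members with a benzene ring on C1 and one with a saturated carbon there.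

How high is the barrier for each member, and which other quantities change from member to member beside it? Unless the sentence names something else, read every energy as electronic energy at ωB97M-V/def2-TZVP on geometries from B3LYP-D3(BJ)/def2-SVP in the gas phase and every barrier as measured from the separated molecules. The four barriers stand, in rising order of the barrier in electronic energy above the separated molecules at ωB97M-V/def2-TZVP//B3LYP-D3(BJ)/def2-SVP in the gas phase: the dimethoxymethyl member, 2.5 kcal/mol; the 3,5-difluorophenyl member, 3.9 kcal/mol, and the 3-fluorophenyl member, 3.9 kcal/mol, and the 3-cyanophenyl member, 4.0 kcal/mol, about the same. These values span a range of 1.5 kcal/mol between the lowest and the highest value of the barrier in electronic energy above the separated molecules at ωB97M-V/def2-TZVP//B3LYP-D3(BJ)/def2-SVP in the gas phase in the series.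

Does the reaction energy go along with the barrier here? The same four members stand, in rising order of the reaction energy in electronic energy between the separate, relaxed molecules of the two sides at ωB97M-V/def2-TZVP//B3LYP-D3(BJ)/def2-SVP in the gas phase: the dimethoxymethyl member, -32.0 kcal/mol; the 3,5-difluorophenyl member, -25.7 kcal/mol, and the 3-cyanophenyl member, -25.4 kcal/mol, and the 3-fluorophenyl member, -24.8 kcal/mol, about the same.

The next quantity is a distance at the saddle point. How long is the new carbon-carbon bond in each member? In rising order of the length of C4-C1 at the transition state: the 3-fluorophenyl member, 2.17 Å; the 3,5-difluorophenyl member, 2.21 Å, and the 3-cyanophenyl member, 2.21 Å, about the same; the dimethoxymethyl member, 2.45 Å. At the same point, in rising order of the length of B7-O5 at the transition state: the 3,5-difluorophenyl member, 1.56 Å, and the 3-fluorophenyl member, 1.56 Å, and the 3-cyanophenyl member, 1.57 Å, about the same; the dimethoxymethyl member, 1.62 Å.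

Bond order gives a second view of this saddle point, and by bond order is meant the Wiberg bond order in the IAO basis, at B3LYP-D3(BJ)/def2-SVP. How much of its change has each bond made by then? Taking the bonds one at a time, in rising order of the share of its change in bond order that C4-C1 has made at the transition state: the dimethoxymethyl member, 21%; the 3,5-difluorophenyl member, 35%, and the 3-cyanophenyl member, 35%, and the 3-fluorophenyl member, 38%, about the same. On the oxygen that takes up boron, in rising order of the share of its change in bond order that B7-O5 has made at the transition state: the dimethoxymethyl member, 49%; the 3,5-difluorophenyl member, 57%, and the 3-cyanophenyl member, 57%, and the 3-fluorophenyl member, 58%, about the same. On the oxygen that gives up boron, in rising order of the share of its change in bond order that O9-B7 has made at the transition state: the dimethoxymethyl member, 28%; the 3,5-difluorophenyl member, 34%, and the 3-cyanophenyl member, 34%, and the 3-fluorophenyl member, 35%, about the same.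

What of these bonds as a group? In rising order of the mean share of their change in bond order that the forming and breaking bonds have made at the transition state: the dimethoxymethyl member, 33%; the 3,5-difluorophenyl member, 42%, and the 3-cyanophenyl member, 42%, and the 3-fluorophenyl member, 43%, about the same. How evenly do they change? In rising order of the synchronicity at the transition state: the dimethoxymethyl member, 0.75; the 3,5-difluorophenyl member, 0.82, and the 3-cyanophenyl member, 0.82, and the 3-fluorophenyl member, 0.84, about the same.

Each member's saddle point can now be placed along its path. Among the three members with a benzene ring, the transition state of the 3,5-difluorophenyl member is central, the transition state of the 3-cyanophenyl member is central, and the transition state of the 3-fluorophenyl member is central. For the fourth aldehyde, the transition state of the dimethoxymethyl member is early.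

Which of the two bonds at boron has come further in each member? At the transition state of the 3,5-difluorophenyl member, B7-O5 is further along than O9-B7; B7-O5 is further along than O9-B7 at the transition state of the 3-cyanophenyl member; and at the transition state of the 3-fluorophenyl member, B7-O5 is further along than O9-B7. At the transition state of the dimethoxymethyl member, O9-B7 is less advanced than B7-O5. The dimethoxymethyl member brings in the carbon-carbon bond too: at the transition state of the dimethoxymethyl member, B7-O5 is further along than C4-C1.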